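One bond has to be made and one has to be broken in `C[C:9](=O)[O:3]/[C:4](C)=[CH:7]\[C:2](c1ccoc1)=[O:8]>>C[C:9](=O)[O:8]/[C:2](c1ccoc1)=[CH:7]\[C:4](C)=[O:3]`: O8-C9 forms and O3-C9 breaks. The step drawn here, read from left to right, is a 1,5-shift of an acyl group between the two oxygens of an enol ester of a 1,3-dicarbonyl compound. In the reactant, C9 is the carbonyl carbon of an acetyl group and is bonded to O3. O3 is bonded to C4, which also carries a methyl group and is doubly bonded to C7. C7 bears one hydrogen and is joined to C2, and C2 carries a furan ring and the carbonyl oxygen O8. The four bonds of the chain between the two oxygens are affected as well. C2-C7 rises to a double bond, and C4-O3 rises to a double bond. O8-C2 drops to a single bond, and C7-C4 drops to a single bond. C9 keeps its methyl group and its own carbonyl oxygen on both sides of the arrow, and the furan ring is drawn unchanged. Reactant and product have the same kind of skeleton. In the reactant the acetyl group stands on the oxygen of the methyl-bearing carbon C4; in the product it stands on the oxygen of C2, the carbon that carries the furan ring.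

The open matters concern the path from the reactant end to the product end. In what comes next, unless something else is named, an energy here is an electronic energy at B3LYP-D3(BJ)/def2-SVP in the gas phase, and a barrier is counted from the minimum at the reactant end of the path. Likewise, by bond order is meant the Wiberg bond order in the IAO basis, by charge the IAO charge. Where does the transition state lie? The transition state comes at 53% of the stretch of the path in which the bonds change, and judged by how far the bond changes have come, the transition state is central. The atoms to look at there are C9 and its two neighbours O3 and O8. At 53% of the stretch of the path in which the bonds change the electronic energy at B3LYP-D3(BJ)/def2-SVP in the gas phase is 11.8 kcal/mol above the minimum at the reactant end of the path, with O8-C9 at 1.74 Å (bond order 0.48), O3-C9 at 1.74 Å (0.48). How high is the barrier over this path? The calculation finds a barrier in electronic energy above the minimum at the reactant end of the path at B3LYP-D3(BJ)/def2-SVP in the gas phase that comes to 11.8 kcal/mol. Beside it stands a barrier in electronic energy above the minimum at the reactant end of the path at ωB97M-V/def2-TZVP//B3LYP-D3(BJ)/def2-SVP in the gas phase that comes to 13.7 kcal/mol. How many stages does the path have? The path has a single stage. Do O3-C9 and O8-C9 change together or one after the other? Along the path O3-C9 and O8-C9 change together. O3-C9 reaches half of its change at 52% of the stretch of the path in which the bonds change, and O8-C9 reaches half of its change at 54% of that stretch. Then C9 is the atom to look at once more, with its bonds to O8 and O3. At 99% of the stretch of the path in which the bonds change the electronic energy at B3LYP-D3(BJ)/def2-SVP in the gas phase is 2.0 kcal/mol above the minimum at the reactant end of the path, with O8-C9 at 1.42 Å (bond order 0.90), O3-C9 at 2.37 Å (0.06). The point at 99% of that stretch is not the path's end: its energy stands 2.4 kcal/mol above the minimum at the product end of the path. The step has a reaction energy in electronic energy between the minima at the two ends of the path at B3LYP-D3(BJ)/def2-SVP in the gas phase that comes to -0.4 kcal/mol.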